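This case is best read from the reactant end of the path, where the two molecules are those of the drawing. The reaction as drawn is `F[C:8]F.C[C:6](C)=[CH2:5]>>C[C:6]1(C)[C:8](F)(F)[CH2:5]1`. The step drawn here, read from left to right, is an addition of a singlet carbene to an alkene (cyclopropanation). On the left stand two species. C8 carries two fluorine atoms and, as drawn, holds no other bond; it is the carbene carbon. In the other molecule C5 is a terminal methylene carbon, doubly bonded to C6, and C6 carries two methyl groups. The drawing fixes what has to happen to these atoms. C8-C5 forms, C8-C6 forms, and C5-C6 drops to a single bond. No bond to hydrogen, to fluorine or to a methyl carbon appears among those that the drawing changes. On the right the product has a three-membered ring, with two fluorine atoms on one ring carbon and two methyl groups on another, while the third ring carbon is a methylene. Each of C5 and C6 keeps the groups it has on the left, and C8 keeps both fluorine atoms.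

What the drawing leaves open is where the transition state lies on the path, how high it stands, and what the two new bonds look like along the way. Those matters belong to the calculation, and its conventions need stating at the outset. Read every energy as electronic energy at B3LYP-D3(BJ)/def2-SVP in the gas phase unless the sentence names something else, and every barrier as measured from the complex of the two partners. Bond orders are Wiberg bond orders in the IAO basis.

The atoms to watch are C8, C5 and C6. Take C8 and its distances to the two alkene carbons: 26% of the way along the stretch of the path in which the bonds change the electronic energy at B3LYP-D3(BJ)/def2-SVP in the gas phase lies 2.8 kcal/mol above the complex of the two partners; C8-C5 measures 2.18 Å (bond order 0.29), C8-C6 measures 2.68 Å (0.20).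

Where does the transition state lie? The transition state comes at 37% of the stretch of the path in which the bonds change. How high does it stand? The calculation gives the climb as a 3.5 kcal/mol barrier at B3LYP-D3(BJ)/def2-SVP in the gas phase, in electronic energy, above the complex of the two partners. A second evaluation of the climb yields an 8.9 kcal/mol barrier at ωB97M-V/def2-TZVP//B3LYP-D3(BJ)/def2-SVP in the gas phase, in electronic energy, above the complex of the two partners. How far have the two forming bonds come at that saddle point? Early or late is judged here by the bond orders: on average the two forming bonds have come 37% of their way at the transition state (early under 40%, late over 60%), which makes it early; the place on the way, in per cent of the stretch, is a second measure.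

The path runs in one stage. Past the saddle point, the distances from C8 to C5 and to C6 are again the ones to read: 50% of the way along the stretch of the path in which the bonds change the electronic energy at B3LYP-D3(BJ)/def2-SVP in the gas phase lies 1.7 kcal/mol above the complex of the two partners; C8-C5 measures 1.77 Å (bond order 0.68), C8-C6 measures 2.46 Å (0.45). At 50% of that stretch the path is not yet at its end: the energy there lies 52.1 kcal/mol above the minimum at the product end of the path. For the step as drawn, the calculation finds a -50.4 kcal/mol reaction energy at B3LYP-D3(BJ)/def2-SVP in the gas phase, in electronic energy, between the minima at the two ends of the path.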